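Start with the bond that forms and the bond that breaks, both at the same hydrogen, in this step: `Fc1cccc([C:3](CCc2cnnn2-c2ccccc2)=[O:4])c1.[MnH:6]<-1<-2(<-[C-]#[O+])(<-[C-]#[O+])<-[P:8](CC[NH:5]2CC[P:1]1(C)C)(C)C>>[Mn+:6]<-1<-2(<-[NH:5](CC[P:8]2(C)C)CC[P:1]1(C)C)(<-[C-]#[O+])<-[C-]#[O+].Fc1cccc([C@H:3](CCc2cnnn2-c2ccccc2)[O-:4])c1`

As the drawing has it, C3-H6 forms, and Mn6-H6 breaks. H6 is the moving atom, and it travels from the metal to the ketone carbon. What happens here is the shift of a hydride from a pincer complex of manganese to a carbonyl group, as far as the ion pair. In the drawing an arrow marks a bond for which the ligand gives both electrons. Both geometries and energies stem from a neural network potential named OrbMol v2.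

Now the drawing itself, metal first. In the starting complex Mn6 bears two carbon monoxide ligands and an amine pincer with two dimethylphosphino arms. H6 sits on Mn6 too, and N5 carries H5. P1 and P8 each reach N5 through a five-membered ring that includes Mn6. The partner is a ketone: O4 sits on C3, and C3 carries a fluorophenyl ring and a chain ending in a triazole with a phenyl group. Besides H6, watch H5 and O4, which the drawing places on separate partners. In the drawn end, Mn6 carries a positive charge and O4 a negative one.

The drawing leaves some things open. How far has H6 travelled at the transition state? Where does H5 stand then, and where does O4 finish? Does H6 keep any hold on the metal?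

Now the shape, point by point. At the start the two drawn molecules form a single complex. No bond lengths are given for the start and the end, as too few were checked. C3-H6 is 1.72 Å in the transition state, and Mn6-H6 comes to 1.71 Å at the saddle. O4···H5 stands at 1.81 Å in the transition state, and at the transition state N5-H5 measures 1.03 Å. O4-C3 stands at 1.24 Å in the transition structure. Mn6-N5 comes to 2.15 Å at the saddle point, while at the transition state Mn6-P1 is 2.26 Å. Mn6-P8 reads 2.28 Å in the transition state. The step ends at an ion pair, in which O4 is held by H5 on N5. The drawing leaves it out, but at the end H6 is still held by Mn6 as well.

On to the energies. The complex was computed as a singlet throughout. OrbMol v2 imitates ωB97M-V/def2-TZVPD; a small network trained at this level on like steps corrected its electronic energies. Electronic energies include no zero-point energy, and a hydrogen moves in this step. The zero is the starting form, in gas-phase electronic energy. This step carries an activation barrier of 3.7 kcal/mol. The start is one located arrangement of the partners, in one conformer, which need not be the lowest. Counted from the start, the final form is 3.7 kcal/mol lower.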